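The bonds to make and break can be read from the labels of `C1COC([CH2:5][OH:8])O1.CC/[CH:9]=[N:1]/C>>C1COC([CH:5]=[O:8])O1.CC[CH2:9][NH:1]C`. The step drawn here, read from left to right, is an uncatalysed transfer of two hydrogens from an alcohol to an imine. New on the product side are H5-C9 and H8-N1; gone from that side are H5-C5 and O8-H8. On the left stands the alcohol `[OH:8][CH2:5]C1OCCO1`, built on a five-membered ring of three carbons and two oxygens. Both ring oxygens are bonded to one ring carbon, and that carbon carries C5. C5 bears O8, H5 and one further hydrogen, and O8 bears H8. Its partner is the imine `CC/[CH:9]=[N:1]/C`, in which C9 is double-bonded to N1. C9 bears an ethyl group and one hydrogen, and N1 bears a methyl group. H5 passes from C5 to C9, and H8 passes from O8 to N1. C5-O8 rises to a double bond. The product `[O:8]=[CH:5]C1OCCO1` is an aldehyde, with C5 bearing one hydrogen and the ring carbon. C9-N1 drops to a single bond. The product `CC[CH2:9][NH:1]C` is an amine: C9 bears the ethyl group and two hydrogens, the former H5 among them, and N1 bears the former H8, the methyl group and C9. Electronic energies in the gas phase are used throughout; the geometries come from B3LYP-D3(BJ)/def2-SVP and stay the same at both levels; each reaction energy is taken between the separate, relaxed molecules of the two sides. The reaction energy of this step is 2.6 kcal/mol at B3LYP-D3(BJ)/def2-SVP, 3.7 kcal/mol at B3LYP-D3(BJ)/def2-TZVP: the reaction energy shifts by +1.1 kcal/mol. Among the 168 steps counted for this class, shifts run from +1.2 kcal/mol to +3.2 kcal/mol in eight cases of ten, with a median of +2.1 kcal/mol; this step, one of those counted, lies under that span. Given a further step of the class, the estimate of the reaction energy at B3LYP-D3(BJ)/def2-TZVP is the value at B3LYP-D3(BJ)/def2-SVP plus 2.1 kcal/mol, usually to within 1.1 kcal/mol, as far as that span reaches from the median; that margin is on the change of level alone. Applied to this step, the rule turns 2.6 kcal/mol into 4.7 kcal/mol (plus 2.1 kcal/mol), where B3LYP-D3(BJ)/def2-TZVP gives 3.7 kcal/mol; the difference, 1.0 kcal/mol, is inside the margin; since the margin is the span's longer side, a step beyond the end nearer the median can still lie inside it.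

How often such an estimate holds was counted on some computed cases of the class; for further cases it may hold less often.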